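Notes to self on one step, drawing in front of me: `n1c(NCC)sc2c(Cc3cnccc3)[c:7](c(C)c(C)c21)[O-:3].[CH3:4][Cl:2]>>[CH3:4][O:3][c:7]1c(Cc2cnccc2)c2sc(nc2c(c1C)C)NCC.[Cl-:2]`

O3 carries the formal negative charge and sits on ring carbon C7 of the fused ring system. The two ring carbons next to C7 carry a methyl group and a methylene that links to a pyridine ring. The ethylamino group stands on the five-membered ring, which holds the sulfur and a nitrogen. I call this molecule the substrate. The other partner is the chloromethane: C4 is a methyl carbon with three hydrogens, and Cl2 is its one other neighbour. On the product side O3 is bonded to C4, and chloride stands alone.

As drawn, the step is a displacement of halide from an alkyl halide by an aryloxide.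

The drawn changes are few: O3-C4 forms and C4-Cl2 breaks. C7-O3 is drawn single on both sides.

Open questions for later me. How long are the two reacting bonds at the transition state? What are their bond orders there? What does the C7-O3 bond order look like, given that the drawing shows no change? Which partner gives up charge? How high does the barrier lie?

For reference, the calculation shows C4-Cl2 of length 1.80 Å at the path's start and an O3-C4 distance of 1.45 Å at the path's end. The saddle point shows O3-C4 measuring 1.99 Å and C4-Cl2 at 2.25 Å in the transition structure.

GFN2-xTB supplied the Wiberg bond orders and the charges. The two reacting bonds carry an O3-C4 bond order of 0.38 in the transition structure and a C4-Cl2 bond order of 0.48. The remaining bond on my list comes in with a C7-O3 bond order of 1.25.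

Now the charge question. The substrate has given up charge at the transition state, and the chloromethane has taken up charge at the saddle point.

Last, the height. Counting starts at the partners' complex, with gas-phase free energy (Grimme's treatment of low modes, at 298 K and 1 atm), where nothing else is named. OrbMol v2 (a neural network potential) produced both geometries and energies. For this step I note, from the calculation, a barrier that comes to 17.6 kcal/mol. The path was followed from one starting conformer. The potential was fitted to ωB97M-V in def2-TZVPD.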